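Seeing `C[N:1](/[N:4]=[N:5]/N)[C:6](N)=O>>C/[N:1]=[N:4]/[N:5](N)[C:6](N)=O`, the forecaster thought of a carbonyl carbon shifting along a chain of three nitrogens. As drawn, N1 in the reactant is bonded to the methyl group, to the carbonyl carbon C6 and to N4. N4 is double-bonded to N5, and N5 carries an amino group. C6 carries an amino group as well as its oxygen. In the product the methyl group still stands on N1, but C6 now stands on N5, which keeps its amino group, and the double bond of the chain lies between N1 and N4. Reading the two drawings against each other, C6-N5 forms and N1-C6 breaks, while N1-N4 rises to a double bond and N4-N5 drops to a single bond.

The forecaster pictured a concerted shift in which C6 would bridge N1 and N5 at once in a four-membered arrangement. It reasoned that the carbonyl oxygen would make C6 electrophilic. It reasoned that the amino group and the pi system of the chain would feed electron density into N5. The forecaster expected the forming bond to begin as a lone-pair attack on the carbonyl carbon. The amide-type conjugation of C6 with N1 should be lost on the way and should be rebuilt with N5. Four-centre shifts of this sort were expected to cost energy, since they should partly break a strong amide-like bond. The forecaster judged that the electron-rich chain and the carbonyl group would make the bridged geometry much less costly than cleavage to a free carbamoyl fragment. The barrier was therefore expected to lie under that of such a cleavage. The forecaster reasoned that reactant and product were closely related, with methyl on one terminal nitrogen and amino on the other. The overall energy change should then be small. The transition state should be nearly symmetric and should stand at a central position along the path. Both partial bonds were expected to have similar lengths. The forming C6-N5 bond was expected to come out slightly longer than the breaking N1-C6 bond.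

Now for the calculation, starting with the energies. What follows is electronic energy at ωB97M-V/def2-TZVP on geometries from B3LYP-D3(BJ)/def2-SVP in the gas phase wherever nothing else is named, with each barrier counted from the minimum at the reactant end of the path. Across the rearrangement as a whole the calculation gives a reaction energy in electronic energy between the minima at the two ends of the path at ωB97M-V/def2-TZVP//B3LYP-D3(BJ)/def2-SVP in the gas phase that comes to 1.1 kcal/mol. On the way the molecule has to clear a 40.0 kcal/mol barrier in electronic energy above the minimum at the reactant end of the path at ωB97M-V/def2-TZVP//B3LYP-D3(BJ)/def2-SVP in the gas phase. The blind forecast of 33.0 kcal/mol for the barrier in electronic energy above the minimum at the reactant end of the path at ωB97M-V/def2-TZVP//B3LYP-D3(BJ)/def2-SVP in the gas phase lies 7.0 kcal/mol under the calculated value.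

The geometry comes next, beginning with the bond that breaks. Here the optimised structures have N1-C6 measuring 1.40 Å at the reactant end of the path. Next comes N1-C6 measuring 1.74 Å at the transition state. The forecast of 1.92 Å for N1-C6 is 0.18 Å longer than the calculated value. The bond that forms comes with C6-N5 measuring 1.44 Å at the product end of the path. Next to that stands C6-N5 measuring 1.79 Å at the transition state. The forecast of 1.98 Å for C6-N5 is 0.19 Å longer than the calculated value. Side by side, N1-C6 at the transition state, 1.74 Å, is shorter than C6-N5, 1.79 Å.

Bond orders give the other measure of progress. The charges are IAO charges and the bond orders are of Wiberg's kind, in the IAO basis, at B3LYP-D3(BJ)/def2-SVP. The two partial bonds to the carbonyl carbon show a bond order of 0.50 for C6-N5 at the transition state and a bond order of 0.55 for N1-C6. Within the nitrogen chain the calculation finds a bond order of 1.51 for N1-N4 and a bond order of 1.37 for N4-N5. C6-N5 has covered 51% of the way to its product bond order, and N1-C6 has covered 49% of the way to its product bond order. The two forming and breaking bonds have made 50% of their change in bond order on average, with a synchronicity of 0.98 at the transition state. The blind forecast that the transition state would be central holds: this is a central transition state.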